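Two bonds have to be made in `[N-:2]=[N+:5]=[O:3].C/[CH:8]=[CH:6]\C1OCCO1>>C[C@H:8]1[O:3][N:5]=[N:2][C@H:6]1C1OCCO1`: O3-C8 and N2-C6. The step drawn here, read from left to right, is a 1,3-dipolar cycloaddition of nitrous oxide to an alkene. O3-N5 drops to a single bond, and C8-C6 drops to a single bond. Nitrous oxide, `[N-:2]=[N+:5]=[O:3]`, is drawn as a chain of three atoms: N2 at one end carries the formal negative charge, N5 in the centre carries the formal positive charge, and O3 stands at the other end. The alkene `C/[CH:8]=[CH:6]\C1OCCO1` has one hydrogen on each of its two carbons. C8 bears a methyl group, and C6 bears a 1,3-dioxolane ring, attached through the carbon between that ring's two oxygens. As drawn, the methyl group and the dioxolane ring stand on the same side of C8-C6. New in the product `C[C@H:8]1[O:3][N:5]=[N:2][C@H:6]1C1OCCO1` is a five-membered ring of O3, N5, N2, C6 and C8, in which the formal charges of N2 and N5 are gone. C8 now bears O3 beside its methyl group, C6 bears N2 beside its dioxolane ring, and both carbons are drawn as stereocentres. Both barriers are electronic energies in the gas phase, counted from the separated molecules, on geometries from B3LYP-D3(BJ)/def2-SVP. From B3LYP/def2-SVP to B3LYP-D3(BJ)/def2-SVP this step's barrier goes from 27.2 kcal/mol to 20.8 kcal/mol: by -6.4 kcal/mol. The moves of 284 steps computed alike in its class have the median -5.6 kcal/mol; eight of ten moves range from -6.5 kcal/mol to -4.7 kcal/mol: this step lies inside that span. What carries over to a next step computed alike is the barrier at B3LYP/def2-SVP plus the class's median, with an allowance of 0.9 kcal/mol, as an estimate of the barrier at B3LYP-D3(BJ)/def2-SVP: no fewer than eight of ten counted steps lay within the allowance. Before anything is added, this step's two barriers stand 6.4 kcal/mol apart; the class's median added gives a sum of 21.6 kcal/mol, 0.8 kcal/mol away: within the allowance. This step is itself among the 284 steps counted.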